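Notes to self on this one. The bonds to make and break: in `NC(=O)[c:6]1nc[cH:2][n:9][n:5]1.Clc1ccc(C[C:4]#[CH:8])cc1>>NC(=O)[c:6]1nc[cH:2][c:4](Cc2ccc(Cl)cc2)[cH:8]1.[N:9]#[N:5]`, C6-C8 and C2-C4 form, and C6-N5 and N9-C2 break. Reading the structures, `NC(=O)[c:6]1nc[cH:2][n:9][n:5]1` is a six-membered ring with three nitrogens. The amide group stands on C6 and a hydrogen on C2. The ring contains the chain C6, N5, N9, C2, and the two breaks cut N5 and N9 out of it as a pair. That pair leaves as `N#N`. The alkyne `[CH:8]#[C:4]Cc1ccc(Cl)cc1` brings C4, which carries the chlorobenzyl group, and C8, which carries a hydrogen. C8 ends up bonded to C6, and C4 to C2. The product `NC(=O)c1cc(Cc2ccc(Cl)cc2)ccn1` has a six-membered ring with one nitrogen.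

Two things are open. How high is the climb to the saddle point? And which number deserves the name "barrier", when one saddle point can be quoted in several kinds of energy and at several levels?

As drawn, from left to right, this step is a Diels-Alder reaction of a triazine or pyridazine with an alkyne in which dinitrogen leaves in the same kinetic step. From the saddle point the path followed at this level leads down to the aromatic ring and dinitrogen and passes the bicyclic adduct's geometry without stopping at a minimum.

Now the height. Convention for these notes: energies are given in electronic energy at ωB97M-V/def2-TZVP//B3LYP-D3(BJ)/def2-SVP in the gas phase and a barrier is counted from the separated molecules, unless something else is named. The calculation gives a barrier of 19.6 kcal/mol at ωB97M-V/def2-TZVP//B3LYP-D3(BJ)/def2-SVP in the gas phase, in electronic energy, above the separated molecules.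

Next, a walk through the kinds of energy, one at a time, with the same saddle point throughout. With zero-point energy the climb comes to a barrier of 20.4 kcal/mol at ωB97M-V/def2-TZVP//B3LYP-D3(BJ)/def2-SVP in the gas phase, in electronic energy with zero-point energy, above the separated molecules. The barrier, counted from the separated molecules, moves by 0.8 kcal/mol when electronic energy with zero-point energy takes the place of electronic energy at B3LYP-D3(BJ)/def2-SVP in the gas phase: the two values count as about the same. Enthalpy is the next stop, at a barrier of 19.9 kcal/mol at ωB97M-V/def2-TZVP//B3LYP-D3(BJ)/def2-SVP in the gas phase, in enthalpy, above the separated molecules. The barrier, counted from the separated molecules, moves by 0.3 kcal/mol when enthalpy takes the place of electronic energy at B3LYP-D3(BJ)/def2-SVP in the gas phase: the two values count as about the same.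

The free energy of activation is the difference in Gibbs free energy between the saddle point and the separated reactants, the quantity that goes into a rate constant. The harmonic treatment puts it at a barrier of 34.1 kcal/mol at ωB97M-V/def2-TZVP//B3LYP-D3(BJ)/def2-SVP in the gas phase, in free energy (harmonic, 1 atm), above the separated molecules. The barrier, counted from the separated molecules, rises by 14.5 kcal/mol when free energy (harmonic, 1 atm) takes the place of electronic energy at B3LYP-D3(BJ)/def2-SVP in the gas phase. Treating the low modes after Grimme brings a barrier of 35.1 kcal/mol at ωB97M-V/def2-TZVP//B3LYP-D3(BJ)/def2-SVP in the gas phase, in free energy (low modes after Grimme, 1 atm), above the separated molecules. The barrier, counted from the separated molecules, rises by 15.5 kcal/mol when free energy (low modes after Grimme, 1 atm) takes the place of electronic energy at B3LYP-D3(BJ)/def2-SVP in the gas phase.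

The standard state is the remaining switch. Back in the harmonic treatment, the climb stands at a barrier of 32.2 kcal/mol at ωB97M-V/def2-TZVP//B3LYP-D3(BJ)/def2-SVP in the gas phase, in free energy (harmonic, 1 M), above the separated molecules. The barrier, counted from the separated molecules, rises by 12.6 kcal/mol when free energy (harmonic, 1 M) takes the place of electronic energy at B3LYP-D3(BJ)/def2-SVP in the gas phase. With both switches thrown, the low-mode treatment and that standard state, the figure is a barrier of 33.2 kcal/mol at ωB97M-V/def2-TZVP//B3LYP-D3(BJ)/def2-SVP in the gas phase, in free energy (low modes after Grimme, 1 M), above the separated molecules. The barrier, counted from the separated molecules, rises by 13.6 kcal/mol when free energy (low modes after Grimme, 1 M) takes the place of electronic energy at B3LYP-D3(BJ)/def2-SVP in the gas phase.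

Back to electronic energy on the same geometries, now at other levels: one set of structures, the saddle point and the minima on both sides as optimised at B3LYP-D3(BJ)/def2-SVP, gives a barrier in electronic energy above the separated molecules in the gas phase of 16.1 kcal/mol at B3LYP-D3(BJ)/def2-SVP, 18.1 kcal/mol at M06-2X/6-311+G(d,p), 15.4 kcal/mol at PBE0-D3(BJ)/def2-TZVP and 19.6 kcal/mol at ωB97M-V/def2-TZVP. Set against the level of the geometries, going from B3LYP-D3(BJ)/def2-SVP to M06-2X/6-311+G(d,p)//B3LYP-D3(BJ)/def2-SVP, in electronic energy in the gas phase, raises the barrier, counted from the separated molecules, by 2.0 kcal/mol. Likewise, going from B3LYP-D3(BJ)/def2-SVP to PBE0-D3(BJ)/def2-TZVP//B3LYP-D3(BJ)/def2-SVP, in electronic energy in the gas phase, moves the barrier, counted from the separated molecules, by 0.7 kcal/mol: the two values count as about the same.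

Where does the step lead? The step has a reaction energy of -99.2 kcal/mol at B3LYP-D3(BJ)/def2-SVP in the gas phase, in electronic energy, between the minima at the two ends of the path. It has a reaction energy of -103.2 kcal/mol at ωB97M-V/def2-TZVP//B3LYP-D3(BJ)/def2-SVP in the gas phase, in electronic energy, between the minima at the two ends of the path.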